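Student: When a trifluoromethoxy group stands in place of a 3-chlorophenyl group on this alkyne, what changes in the step that adds the sulfur partner across the triple bond?

Tutor: Let us begin with the two reactions as drawn. The trifluoromethoxy member is `CC(C)(OC(F)(F)F)[C:2]#[CH:4].C[S:9][OH:6]>>CC(C)(OC(F)(F)F)/[CH:2]=[CH:4]/[S@:9](C)=[O:6]`, and the 3-chlorophenyl member is `CC(C)(c1cccc(Cl)c1)[C:2]#[CH:4].C[S:9][OH:6]>>CC(C)(c1cccc(Cl)c1)/[CH:2]=[CH:4]/[S@:9](C)=[O:6]`. Read the labels with care. H6 moves from O6 to C2, and S9 attaches to C4. Two bonds form, C2-H6 and C4-S9, and O6-H6 breaks, all in the same step. The varied group stands on the carbon that also carries the two methyl groups, and that carbon is bonded to C2. The group therefore sits next to a reacting atom, and no bond to the group itself forms or breaks.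

That leaves three open questions. What happens to the barrier? Does the hydrogen transfer at C2 respond to the change? Does the sulfur bond at C4 respond as well?

We need a common footing for the energies: the level is ωB97M-V/def2-TZVP//B3LYP-D3(BJ)/def2-SVP in the gas phase, the energies are given in electronic energy and a barrier is counted from the separated molecules, unless something else is named. Now the barrier itself. Going from the 3-chlorophenyl member to the trifluoromethoxy member lowers the barrier in electronic energy above the separated molecules at ωB97M-V/def2-TZVP//B3LYP-D3(BJ)/def2-SVP in the gas phase by 3.7 kcal/mol, from 14.7 kcal/mol to 11.0 kcal/mol.

Next we look inside the two transition states, and one convention comes with that: charges are IAO charges and bond orders are Wiberg bond orders in the IAO basis, at B3LYP-D3(BJ)/def2-SVP. Where do these structures stand on the path? The transition state is early in both members.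

Take the bonds one at a time, starting beside the group's carbon. How long is C2-H6? C2-H6 at the transition state of the 3-chlorophenyl member, 1.46 Å, is shorter than that bond at the transition state of the trifluoromethoxy member, 1.54 Å. Now go to the sulfur end and ask the same of C4-S9. C4-S9 at the transition state of the 3-chlorophenyl member, 2.35 Å, is longer than that bond at the transition state of the trifluoromethoxy member, 2.30 Å. The hydrogen is also still attached to oxygen, which brings us to the breaking bond. O6-H6 at the transition state of the trifluoromethoxy member, 1.11 Å, is shorter than that bond at the transition state of the 3-chlorophenyl member, 1.16 Å.

How evenly do the bonds progress within each structure? O6-H6 and C2-H6 are about equally far along at the transition state of the 3-chlorophenyl member. In the other structure the sulfur bond enters the comparison: at the transition state of the trifluoromethoxy member, C2-H6 is less advanced than C4-S9, and C4-S9 is further along than O6-H6 at the transition state of the trifluoromethoxy member. Between the two bonds to H6, O6-H6 and C2-H6 are about equally far along at the transition state of the trifluoromethoxy member.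

Charge is the next thing to read at C2, where the hydrogen arrives. The charge on C2 at the transition state of the 3-chlorophenyl member, -0.17 e, is more positive than that at the transition state of the trifluoromethoxy member, -0.21 e. For the atoms of the sulfur partner, the two members are about the same in the charge on S9, the charge on O6 and the charge on H6, all at the transition state.

The end of the step comes next: the reaction energy in electronic energy between the separate, relaxed molecules of the two sides at ωB97M-V/def2-TZVP//B3LYP-D3(BJ)/def2-SVP in the gas phase for the trifluoromethoxy member, -34.1 kcal/mol, is lower than that for the 3-chlorophenyl member, -31.3 kcal/mol.

Finally, how does the C2-H6 distance at the transition state go with the barrier?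

In this pair the lower barrier in electronic energy above the separated molecules at ωB97M-V/def2-TZVP//B3LYP-D3(BJ)/def2-SVP in the gas phase goes with the longer C2-H6 distance at the transition state.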